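Two methyl groups and a methylene carbon sit on the boron atom in the reaction `C[B:8](C)[CH2:4]/[CH:3]=[CH:6]/Cc1ccccc1>>C[B:8](C)[C@H:6](Cc1ccccc1)[CH:3]=[CH2:4]`. The step drawn here, read from left to right, is a 1,3-borotropic shift of an allylboron compound. In the reactant, boron B8 has three carbon neighbours: the two methyl carbons and the methylene carbon C4, which carries two hydrogens. C4 is joined to C3. C3 carries one hydrogen and stands in a double bond to C6, drawn trans. C6 carries one hydrogen and a benzyl group, so the alkene has one substituent on each end: the boron-bearing methylene at C3 and the benzyl group at C6. Neither structure holds a formal charge, and boron has three bonds on both sides of the arrow. The bonds to the two methyl groups on B8 and all the bonds of the benzyl group appear unchanged in the product. Four bonds change, all along the chain of B8, C4, C3 and C6. The bond B8-C6 forms and B8-C4 breaks. C4-C3 rises to a double bond, and C3-C6 drops to a single bond. No hydrogen moves, and reactant and product are isomers. The new bond places boron on C6, which now bears boron, hydrogen, the benzyl group and C3: four different substituents, making C6 a stereocentre, drawn with one configuration. C4 is now the methylene end of a terminal vinyl group. The geometries come from B3LYP-D3(BJ)/def2-SVP; the barriers, electronic energies in the gas phase, count from the reactant at its lowest located minimum. From B3LYP-D3(BJ)/def2-SVP to ωB97M-V/def2-TZVP this step's barrier goes from 15.7 kcal/mol to 13.4 kcal/mol: by -2.3 kcal/mol. In its class, 47 steps computed alike, the same change comes to -1.5 kcal/mol in the median and to between -2.9 kcal/mol and -0.9 kcal/mol in eight of ten: this step lies inside that span. In eight of ten or more of these steps the class's median, added to the barrier at B3LYP-D3(BJ)/def2-SVP, gave the barrier at ωB97M-V/def2-TZVP to within 1.4 kcal/mol: on a next step of the class computed alike allow for that much. For this step too the sum came within the allowance: 14.2 kcal/mol, 0.8 kcal/mol from its barrier at ωB97M-V/def2-TZVP.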